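`Fc1ccccc1/[N:6]=[CH:9]/[O:1][c:8]1ccccc1>>Fc1ccccc1[N:6]([CH:9]=[O:1])[c:8]1ccccc1`

`FC(F)(F)/[N:6]=[CH:9]/[O:1][c:8]1ccccc1>>FC(F)(F)[N:6]([CH:9]=[O:1])[c:8]1ccccc1`

Read from left to right, both reactions drawn here are of one class: each is a Chapman rearrangement.

The single change between the two structures is the group on N6. In the 2-fluorophenyl member, that group is a benzene ring joined to N6 through one ring carbon, with a fluorine atom on the adjacent ring carbon. In the trifluoromethyl member, it is one carbon bearing three fluorine atoms and joined to N6. The rest of the two reactants is identical. Each is a phenyl imidate of formic acid: C9 carries one hydrogen, a double bond to N6 and a single bond to O1, and O1 is bonded to C8, a carbon of an unsubstituted phenyl ring.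

In both reactions, C8-N6 forms and C8-O1 breaks. The phenyl ring leaves oxygen and ends up on nitrogen, still through C8. O1-C9 rises to a double bond and C9-N6 drops to a single bond, which makes C9 a formyl carbon. The changed group stands directly on N6, one of the two atoms of the new bond, and stays bonded to it as drawn.

The products are formamides with no hydrogen on nitrogen. N6 holds the formyl group, the phenyl ring and the group it began with. The 2-fluorophenyl member gives a diaryl formamide, and the trifluoromethyl member gives a formamide with a phenyl ring and a trifluoromethyl group on nitrogen.

No structure is optimised anew for the other kind of energy: geometries and harmonic frequencies are those of B3LYP-D3(BJ)/def2-SVP; for either member a barrier is the height above the reactant at its lowest located minimum; all barriers here come from one level, B3LYP-D3(BJ)/def2-SVP, in the gas phase; gaps of 1.0 kcal/mol or less are left uncalled; a zero-point-corrected energy holds the electronic energy and the zero-point energy of the harmonic vibrations.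

The 2-fluorophenyl member comes to a barrier of 43.1 kcal/mol in electronic energy, the trifluoromethyl member to one of 48.6 kcal/mol, a gap of 5.5 kcal/mol with the 2-fluorophenyl member as the lower.

In the zero-point-corrected energy one finds a barrier of 41.4 kcal/mol for the 2-fluorophenyl member and of 46.7 kcal/mol for the trifluoromethyl member: the two lie 5.3 kcal/mol apart, and the 2-fluorophenyl member has the lower barrier.

The barriers move by -1.7 kcal/mol for the 2-fluorophenyl member and by -1.9 kcal/mol for the trifluoromethyl member between electronic energy and the zero-point-corrected energy; the trifluoromethyl member's barrier less the 2-fluorophenyl member's makes a gap of +5.5 kcal/mol before the change and of +5.3 kcal/mol after, a move of 0.2 kcal/mol.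

Over 178 counted pairs, made of 132 reactions of this class, 1.6 kcal/mol is the median size of a barrier's move and 0.2 kcal/mol that of a gap's; eight of ten gaps move by 0.3 kcal/mol or less; 99 of the pairs have a gap that is called in electronic energy: in the zero-point-corrected energy the order is kept in 86 of these, turned round in none and too close to call in 13; this pair is among those counted.

Should a further pair of this class come up, the gap in electronic energy stands for the gap in the zero-point-corrected energy, give or take 0.3 kcal/mol in eight cases of ten; against a gap's 0.2 kcal/mol, a barrier's own median move is 1.6 kcal/mol: twice as much or more; how true the harmonic treatment is lies outside these numbers.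

The gap of this pair moves by 0.2 kcal/mol, which lies within the 0.3 kcal/mol that covers eight cases of ten; and the order stands: the lower barrier is the 2-fluorophenyl member's in electronic energy and in the zero-point-corrected energy.

How often such an estimate holds was counted on some computed cases of the class; for further cases it may hold less often.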